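I start from `O[C:7]1([OH:9])CC[CH2:5]1.N=[C:2]=[NH:3]>>[H]/N=[C:2](/[NH2:3])[CH2:5]CC[C:7](O)=[O:9]` and read what sits where. C7 is a ring carbon of a four-membered ring. It carries two hydroxyl groups, and one of them is O9 with H9 on it. C5 is the methylene group next to C7 in that ring. The partner `N=[C:2]=[NH:3]` has a central carbon, C2, held between two nitrogens by double bonds. N3 is one of those nitrogens and bears a hydrogen of its own.

Now the bonds. C5-C7 breaks, so the ring opens. C5-C2 forms, and the freed methylene end is tied to the central carbon of the partner. O9-H9 breaks. N3-H9 forms, and the hydrogen ends on nitrogen. C7-O9 rises to a double bond, which leaves an acid group at C7. C2-N3 drops to a single bond. The product is the open chain `[H]/N=C(/N)CCCC(=O)O`.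

At the saddle point I count the reacting atoms round: H9, N3, C2, C5, C7, O9. They form a ring of six atoms.

How high is the climb to that saddle point? How does the number differ among the levels in hand? Before any energy I fix the convention: the level is B3LYP-D3(BJ)/def2-SVP in the gas phase and the energies are given in electronic energy, unless something else is named; a barrier is counted from the separated molecules.

I take the barriers in one go: keeping the structures of the saddle point and of the minima on both sides as B3LYP-D3(BJ)/def2-SVP gave them, the barrier in electronic energy above the separated molecules in the gas phase is 55.7 kcal/mol at B3LYP-D3(BJ)/def2-SVP, 61.8 kcal/mol at B3LYP/def2-SVP and 68.7 kcal/mol at ωB97M-V/def2-TZVP.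

Next I turn to the shifts against the geometry's own level. For the level that shares its basis set, in electronic energy in the gas phase, the change from B3LYP-D3(BJ)/def2-SVP to B3LYP/def2-SVP//B3LYP-D3(BJ)/def2-SVP raises the barrier, counted from the separated molecules, by 6.1 kcal/mol. For the remaining level, in electronic energy in the gas phase, the change from B3LYP-D3(BJ)/def2-SVP to ωB97M-V/def2-TZVP//B3LYP-D3(BJ)/def2-SVP raises the barrier, counted from the separated molecules, by 13.0 kcal/mol.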